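`FC(F)(F)[C:6]#[N+:4][O-:3].C[C:1]1=[CH:8]CCCC1=O>>C[C@@:1]12C(=O)CCC[C@@H:8]1[C:6](C(F)(F)F)=[N:4][O:3]2`

`C=C[C:6]#[N+:4][O-:3].C[C:1]1=[CH:8]CCCC1=O>>C=C[C:6]1=[N:4][O:3][C@@:1]2(C)C(=O)CCC[C@@H:8]12`

Read from left to right, both reactions drawn here are of one class: each is a 1,3-dipolar cycloaddition of a nitrile oxide to an alkene.

One swap separates the two drawings: the trifluoromethyl member has a trifluoromethyl group on C6, and the vinyl member has a vinyl group there. Everything else is common to both. The nitrile oxide is a three-atom chain, C6, N4, O3, with a triple bond between C6 and N4, a formal plus charge on N4 and a formal minus charge on O3. The alkene is a six-membered carbon ring holding a ketone. Its double bond runs between C1 and C8. C1 carries a methyl group and is bonded directly to the carbonyl carbon, while C8 carries one hydrogen and is bonded to a ring methylene.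

Note for later, same for both members: two bonds form, C6-C8 and O3-C1. C6-N4 drops to a double bond and C8-C1 drops to a single bond. The changed group is attached directly to C6, an atom that gains a bond.

The products are bicyclic. A new ring of five atoms, C6, N4, O3, C1 and C8, is fused to the six-membered carbon ring through the C1-C8 edge. C1 is now a carbon with four non-hydrogen neighbours: methyl, O3, the carbonyl carbon and C8. The ketone is drawn intact, and in the vinyl member so is the carbon-carbon double bond of the vinyl group.

Both kinds of energy are computed on one set of geometries, optimised at B3LYP-D3(BJ)/def2-SVP, with the harmonic frequencies from there; a barrier means, for both members, the height above the separated molecules; all barriers here come from one level, B3LYP-D3(BJ)/def2-SVP, in the gas phase; a gap is called only where it is larger than 1.0 kcal/mol; 298.15 K and 1 atm, ideal gas, are the conditions of the free energies; the free energy, unlike the electronic energy, counts that two separate molecules give up free motion to reach one saddle point.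

In electronic energy, the trifluoromethyl member has a barrier of 4.8 kcal/mol and the vinyl member one of 8.7 kcal/mol: the two lie 3.9 kcal/mol apart, and the trifluoromethyl member has the lower barrier.

In free energy one finds a barrier of 18.5 kcal/mol for the trifluoromethyl member and of 22.3 kcal/mol for the vinyl member; the gap is 3.8 kcal/mol, and the lower barrier is the trifluoromethyl member's.

From electronic energy to free energy the trifluoromethyl member's barrier moves by +13.7 kcal/mol and the vinyl member's by +13.6 kcal/mol; the vinyl member's barrier less the trifluoromethyl member's makes a gap of +3.9 kcal/mol before the change and of +3.8 kcal/mol after, a move of 0.1 kcal/mol.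

Among 781 counted pairs that 884 reactions of the class form, by size, the median move is 13.0 kcal/mol for a barrier and 0.4 kcal/mol for a gap, and eight gaps of ten move by 0.8 kcal/mol or less; where the gap is called in electronic energy, in 445 pairs, the order holds in free energy in 367, turns in none and is too close to call in 78; this pair is among those counted.

When a further pair of the class is taken up, the gap in free energy is estimated as the gap in electronic energy, plus or minus 0.8 kcal/mol in eight cases of ten; a single barrier is another matter: its median move, 13.0 kcal/mol, is at least twice the gap's, 0.4 kcal/mol; how true the harmonic treatment is lies outside these numbers.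

With 0.1 kcal/mol, the move of this pair's gap lies within the allowance of 0.8 kcal/mol; the order of the two holds, with the trifluoromethyl member the lower in electronic energy as in free energy.

How often such an estimate holds was counted on some computed cases of the class; for further cases it may hold less often.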